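`C[N+:9](N)(/C=[C-:3]/N)[CH3:8]`

C8-C3 forms in `C[N+:9](N)(/C=[C-:3]/N)[CH3:8]>>C[N:9](N)/C=[C:3](/N)[CH3:8]`. C8-N9 breaks in the same step. In this step, as in every member of its class, a carbon-carbon bond forms and a carbon-nitrogen bond breaks; the members are steps that start from one molecule, all from a public data set and recomputed here. Of a structure only the changing bonds, and which of them have an atom in common, decide on membership; 10 non-hydrogen atoms is the largest member's size.

The reactant is a small open-chain molecule of seven non-hydrogen atoms that carries two opposite formal charges, with one carbon between the charged atoms. N9 holds the positive charge and has four substituents: the methyl carbon C8, a second methyl group, an amino group and a vinylic carbon that bears one hydrogen. That vinylic carbon is doubly bonded to C3, the atom with the formal negative charge, and C3 also has an amino group and no hydrogen. C8 is bonded to N9 and to three hydrogens. The atom that receives C8 and the atom that gives it up are linked through the vinylic carbon, and the two changing bonds share C8 and no other atom. In the product, a neutral molecule, C3 carries the new methyl group C8 beside its amino group, and N9, now a neutral nitrogen, bears three substituents: the remaining methyl group, the amino group and the vinylic carbon.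

Counted from the minimum at the reactant end of the path: electronic energies, gas phase, geometries from B3LYP-D3(BJ)/def2-SVP throughout. The barrier of this step: 45.4 kcal/mol at M06-2X/def2-TZVP; 44.9 kcal/mol at ωB97M-V/def2-TZVP; the move, -0.5 kcal/mol. Among the 155 steps of its class computed alike the median move is -0.4 kcal/mol; between -1.3 kcal/mol and +1.2 kcal/mol lie eight of ten: this step lies inside that span. The class's median move is small, -0.4 kcal/mol, so it is the allowance that counts; take the barrier at M06-2X/def2-TZVP of a next step computed alike and add the median of its class; the barrier at ωB97M-V/def2-TZVP should lie within 1.6 kcal/mol of that: of the steps counted, eight of ten or more bear that out. With nothing added this step's barrier at M06-2X/def2-TZVP lies 0.5 kcal/mol from the one at ωB97M-V/def2-TZVP; the class's median brings it to 45.0 kcal/mol, which is 0.1 kcal/mol off: within the allowance. This step is itself among the 155 steps counted.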